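The bonds to be made and broken in `O=[c:5]1[o:7][c:9](-c2cccc(Cc3ccccc3)c2)[n:2][s:3]1>>O=[C:5]=[O:7].c1ccc(Cc2cccc([C:9]#[N+:2][S-:3])c2)cc1` lie in one ring: C9-O7 and S3-C5 break, and C9-N2 and C5-O7 take on added bond order. The step drawn here, read from left to right, is a loss of carbon dioxide from a 1,3,4-oxathiazol-2-one to a nitrile sulfide. The reactant is a neutral molecule with one five-membered heterocycle, made of two carbons, one oxygen, one nitrogen and one sulfur. Going round that ring as drawn, C5 is bonded to O7 and S3, O7 to C9, C9 to N2, and N2 to S3. C5 also carries an unlabelled exocyclic oxygen, so the ring holds a carbonyl group between its oxygen and its sulfur. C9 bears a phenyl ring, and that phenyl ring holds a benzyl group in the meta position relative to C9. The benzyl group is a methylene bridge to a second phenyl ring, and this whole aryl part is drawn unchanged on both sides of the arrow. N2 and S3 carry no substituent; each has its two ring neighbours and nothing else. Breaking the two ring bonds opens the ring at two places and separates the molecule into two fragments, and no new bond forms between atoms that were apart in the reactant. One fragment is carbon dioxide, in which C5-O7 rises to a double bond and C5 bears two double-bonded oxygens. The other is an open chain: C9 now bears the aryl group and a triple bond to N2, N2 carries a formal positive charge, and the terminal S3 carries a formal negative charge. Counted from the reactant at its lowest located minimum: electronic energies, gas phase, geometries from B3LYP-D3(BJ)/def2-SVP throughout. From B3LYP/def2-SVP to B3LYP-D3(BJ)/def2-SVP this step's barrier goes from 33.5 kcal/mol to 33.5 kcal/mol: by 0.0 kcal/mol. Over 97 steps of the class, computed alike, that change has a median of -0.2 kcal/mol; its middle eight tenths run from -0.4 kcal/mol to -0.1 kcal/mol: this step lies over the upper end of that span. A small median move, -0.2 kcal/mol: on a next step of this class computed alike allow for 0.2 kcal/mol around the barrier at B3LYP/def2-SVP with the median added: so near the sum came to the barrier at B3LYP-D3(BJ)/def2-SVP in eight of ten or more of these steps. Held against this step: the sum, 33.3 kcal/mol, lies 0.2 kcal/mol from the barrier at B3LYP-D3(BJ)/def2-SVP, 33.5 kcal/mol: inside the allowance. B3LYP-D3(BJ)/def2-SVP puts this step's barrier too low: on the same geometries ωB97M-V/def2-TZVP gives 41.0 kcal/mol.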